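`CS[c:1]1o[cH:6][cH:3][cH:4]1.C1CC1[CH:9]=[O:8]>>CS[C@:1]12O[C@H:6]([CH:3]=[CH:4]1)[C@@H:9](C1CC1)[O:8]2`

`CO[c:1]1o[cH:6][cH:3][cH:4]1.C1CC1[CH:9]=[O:8]>>CO[C@:1]12O[C@H:6]([CH:3]=[CH:4]1)[C@@H:9](C1CC1)[O:8]2`

One class holds both reactions shown: taken from left to right as drawn, either one is a hetero-Diels-Alder reaction of a diene with a heterodienophile.

The methylthio member and the methoxy member share one molecule on the left-hand side: the cyclopropyl aldehyde, with carbonyl carbon C9 and carbonyl oxygen O8. Beside it in each member stands a five-membered furan ring with one group on C1; its ring atoms are C1, C4, C3, C6 and an oxygen that links C6 to C1. The right-hand side of each member is one bridged bicyclic molecule. It has two bonds that the left-hand side lacks: C6-C9 and C1-O8. Gone are the double bonds C4-C1, C6-C3 and C9-O8: each drops to a single bond, and C3-C4 rises to a double bond. The atoms C1, C4, C3, C6, C9 and O8 make up a six-membered ring on the right-hand side, and the furan oxygen bridges C1 and C6. The one changed group is the methylthio group in the methylthio member and the methoxy group in the methoxy member. On the left-hand side it sits on C1, a ring carbon whose bonds change. On the right-hand side it sits on C1 as well, a bridgehead that also holds O8 and the furan oxygen.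

Lower means further towards the negative; at 1.0 kcal/mol or less apart, two reaction energies are too close to call; right-hand side less left-hand side, taken between the separate, relaxed molecules of the two sides: that is either member's reaction energy; the reaction energies compared are electronic ones, for the gas phase; reactants and products keep the structures optimised at B3LYP-D3(BJ)/def2-SVP, at whichever level their energy is computed.

For the reaction energy at B3LYP-D3(BJ)/def2-SVP the calculation returns 8.2 kcal/mol for the methylthio member and 1.7 kcal/mol for the methoxy member: the methoxy member is lower in reaction energy by 6.5 kcal/mol.

At B3LYP-D3(BJ)/def2-TZVP the reaction energy of the methylthio member is 13.0 kcal/mol and that of the methoxy member 6.3 kcal/mol; the difference comes to 6.7 kcal/mol, and the lower value belongs to the methoxy member.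

The difference, the methoxy member's reaction energy less the methylthio member's, is what a formal exchange would cost or give: the methoxy member's reaction forwards together with the methylthio member's backwards.

Between B3LYP-D3(BJ)/def2-SVP and B3LYP-D3(BJ)/def2-TZVP the shifts in reaction energy are +4.8 kcal/mol for the methylthio member, +4.6 kcal/mol for the methoxy member: the difference goes from -6.5 kcal/mol to -6.7 kcal/mol, a change of 0.2 kcal/mol.

From 530 reactions of this class 527 pairs were formed and counted: 0.4 kcal/mol is the median size of a difference's change, 6.7 kcal/mol that of a reaction energy's shift; in eight pairs out of ten the change is 1.0 kcal/mol or less; a lower member is named at B3LYP-D3(BJ)/def2-SVP in 381 pairs; at B3LYP-D3(BJ)/def2-TZVP that member stays lower in 360, gives way in 2, and the call is too close in 19; this pair was itself counted.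

If the pair is a new one of this class, estimate the difference at B3LYP-D3(BJ)/def2-TZVP by the one at B3LYP-D3(BJ)/def2-SVP; eight times out of ten the two lie within 1.0 kcal/mol; of the 381 ranked pairs the ranking survives in 360; single reaction energies are shifted at least twice as much, 6.7 kcal/mol against 0.4 kcal/mol in the median; whether either level is right in itself, these counts do not say.

This pair: a change of 0.2 kcal/mol in the difference, within the 1.0 kcal/mol that covers eight pairs in ten; at B3LYP-D3(BJ)/def2-SVP as at B3LYP-D3(BJ)/def2-TZVP, the lower reaction energy belongs to the methoxy member.

How often such an estimate holds was counted on some computed cases of the class; for further cases it may hold less often.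

B3LYP-D3(BJ)/def2-TZVP puts the reaction energies too high: on the same geometries ωB97M-V/def2-TZVP gives +3.1 kcal/mol for the methylthio member and -3.5 kcal/mol for the methoxy member. In electronic energy the step for the methoxy member is therefore downhill, not uphill.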